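We start with what stands on the board. We draw the step for the first member, the 2-chlorophenyl one, as `C[N:1]([CH2:5][CH:4]=[CH2:6])[C:3](c1ccccc1Cl)=[CH2:2]>>C/[N:1]=[C:3](\c1ccccc1Cl)[CH2:2][CH2:6][CH:4]=[CH2:5]`. Beside it we draw the second member, the 2-pyridyl one, as `C[N:1]([CH2:5][CH:4]=[CH2:6])[C:3](c1ccccn1)=[CH2:2]`. On N1 we see a methyl group and the allyl chain that runs C5, C4, C6. On C3 we see the methylene end C2 and a ring, and the two drawings differ in that ring alone.

Reading along the chain, C2-C6 forms and N1-C5 breaks in the same step. In the drawings, C3-N1 rises to a double bond and C2-C3 drops to a single bond, while C5-C4 rises to a double bond and C4-C6 drops to a single bond. C3 is no end of C2-C6 or N1-C5; it is bonded directly to N1 and to C2, so the varied group stands next to an end of each.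

What should the ring do from there? The forecaster reasoned that an electron-poor ring on C3 would disfavour the transition state. It reasoned as well, mistakenly, that such a ring would stabilise the reactant by accepting density from the nitrogen, whose lone pair in fact delocalises onto C2 and not into a ring on C3. The forecaster expected the 2-pyridyl ring to stay close to coplanar in the reactant, and it thought both effects would raise that member's barrier. The forecaster expected the ortho chlorine to twist the 2-chlorophenyl ring out of plane in the reactant, and it inferred that there would be little conjugation to lose on the way to the transition state. The forecaster concluded that the 2-chlorophenyl member would have the lower barrier, and it guessed a size for that gap too.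

For the energies, the level is ωB97M-V/def2-TZVP//B3LYP-D3(BJ)/def2-SVP in the gas phase, the energies are given in electronic energy and a barrier is counted from the reactant at its lowest located minimum, unless something else is named. The blind forecast that the 2-chlorophenyl member would have the lower barrier does not hold: the barrier in electronic energy above the reactant at its lowest located minimum at ωB97M-V/def2-TZVP//B3LYP-D3(BJ)/def2-SVP in the gas phase for the 2-chlorophenyl member, 40.5 kcal/mol, is higher than that for the 2-pyridyl member, 38.5 kcal/mol. On the size of the gap, the blind forecast of 2.0 kcal/mol for the gap by which the 2-chlorophenyl member would lie below the other, both barriers taken in electronic energy above the reactant at its lowest located minimum at ωB97M-V/def2-TZVP//B3LYP-D3(BJ)/def2-SVP in the gas phase, came out 4.0 kcal/mol too large. Written on the board as one difference, the barrier in electronic energy above the reactant at its lowest located minimum at ωB97M-V/def2-TZVP//B3LYP-D3(BJ)/def2-SVP in the gas phase of the 2-chlorophenyl member lies 2.0 kcal/mol above that of the 2-pyridyl member.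

Now we turn to the saddle point of each member. In each, the reacting atoms form a ring of six atoms, in a chair. The bond to ask about is C2-C6, at the methylene end beside C3, and then N1-C5, at the nitrogen beside C3. How far has each come, and how long is it? The bond orders are of Wiberg's kind, in the IAO basis, at B3LYP-D3(BJ)/def2-SVP. The two members are about the same in the C2-C6 distance, the N1-C5 distance, the mean share of their change in bond order that the two forming and breaking bonds have made and the synchronicity, all at the transition state. N1-C5 and C2-C6 are about equally far along at the transition state of the 2-pyridyl member.

Where along the path does each saddle point stand? The transition state is central in both members.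

Where does the step end? Comparing each product with its reactant, the reaction energy in electronic energy between the reactant and the product, each at its lowest located minimum at ωB97M-V/def2-TZVP//B3LYP-D3(BJ)/def2-SVP in the gas phase for the 2-pyridyl member, -6.6 kcal/mol, is higher than that for the 2-chlorophenyl member, -8.7 kcal/mol. We close the board with a second pair of barriers: the barrier in electronic energy above the reactant at its lowest located minimum at B3LYP-D3(BJ)/def2-SVP in the gas phase for the 2-chlorophenyl member, 36.9 kcal/mol, is higher than that for the 2-pyridyl member, 34.1 kcal/mol.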